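`N#C[C@@H:5]1[C:8](=O)[CH:6]=[C:3]1c1ccco1`

A cyano group and a hydrogen sit on C5, and a furan ring, attached through the carbon next to its oxygen, sits on C3. These two substituted carbons are joined by a single bond, and C5 is the stereocentre of the molecule as drawn. C3 carries a double bond to C6, a ring carbon that bears one hydrogen. C6 is bonded in turn to C8, the carbonyl carbon, and C8 is bonded to C5, so the ring runs from C5 through C8 and C6 to C3 and back to C5. The cyano group therefore stands on the carbon next to the carbonyl, and the furan ring stands on the alkene carbon next to that same cyano-bearing carbon. The whole reactant, `N#C[C@@H]1C(=O)C=C1c1ccco1`, is a ketone built on a four-membered carbon ring that holds one double bond.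

The reaction is `N#C[C@@H:5]1[C:8](=O)[CH:6]=[C:3]1c1ccco1>>N#C/[CH:5]=[C:3](\c1ccco1)[CH:6]=[C:8]=O`. One bond breaks in it and none forms. C8-C5 breaks, and the ring opens to a chain. C3-C5 rises to a double bond, C6-C3 drops to a single bond, and C8-C6 rises to a double bond. C8 keeps its oxygen and now carries two double bonds, one to C6 and one to that oxygen, which makes this end of the chain a ketene. In the product, `N#C/[CH:5]=[C:3](/[CH:6]=[C:8]=O)c1ccco1`, the cyano group is still on C5, which keeps its hydrogen, and the furan ring is still on C3, which is now joined to C5, to C6 and to the furan ring. The stereocentre at C5 is gone, and a stereogenic double bond takes its place. As drawn, the cyano group and the furan ring stand on the same side of the C3-C5 double bond, with the ketene arm on the opposite side from the cyano group.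

45 reactions that we have computed ourselves make up a card of this reaction's class: each, as drawn, an electrocyclic ring opening of a cyclobutenone to a vinylketene, each with a path that joins its two ends; all of them are computed here along the path that forms the new stereogenic double bond in the (Z) form, start from a cyclobutenone with a group at position 4, and have an aryl or hetaryl group as their varied group. Energies are electronic energies at ωB97M-V/def2-TZVP//B3LYP-D3(BJ)/def2-SVP in the gas phase; a barrier counts from the minimum at the reactant end of the path. The card's median barrier is 26.0 kcal/mol, and eight of ten of its barriers lie between 21.7 kcal/mol and 32.7 kcal/mol. Tried on its own members, each left out in turn, the median of the others misses the calculated barrier by 3.2 kcal/mol on the mean; 42% of these estimates lie within two kcal/mol. This reaction's own estimate, made without it, is 26.0 kcal/mol. Its calculated barrier is 20.6 kcal/mol. Among the card's barriers this one lies under the lower end of the span that holds eight of ten. The estimate missed by 5.4 kcal/mol, too high; that is larger than the card's mean error of 3.2 kcal/mol. At the saddle point, for C8-C5 eight of ten of the card's reactions have 2.09 Å to 2.17 Å, the card estimates 2.13 Å, and the calculation gives 2.14 Å. Judged by how far the bond changes have come, the transition state is central.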